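Let us start with what stands on the board. The diene is `N#C/[CH:3]=[CH:5]/[CH:2]=[CH2:8]`: the cyano group sits on C3, C3 carries a double bond to C5, and C2 carries a double bond to the methylene end C8. The aldehyde is `C1CC1[CH:4]=[O:6]`: C4 is double-bonded to O6, and the cyclopropyl ring hangs on C4.

We have two ends on each molecule, and they can meet in two ways. C3 can join C4 while C8 joins O6, and we call that the ortho pairing: `N#C/[CH:3]=[CH:5]/[CH:2]=[CH2:8].C1CC1[CH:4]=[O:6]>>N#C[C@@H:3]1[CH:5]=[CH:2][CH2:8][O:6][C@@H:4]1C1CC1`. Or C8 can join C4 while C3 joins O6, and that is the meta pairing: `N#C/[CH:3]=[CH:5]/[CH:2]=[CH2:8].C1CC1[CH:4]=[O:6]>>N#C[C@H:3]1[CH:5]=[CH:2][CH2:8][C@H:4](C2CC2)[O:6]1`. Each pairing has an endo path and an exo path, which gives us four paths from the same two molecules. In the ortho pairing C3-C4 and C8-O6 are the new bonds; in the meta pairing C8-C4 and C3-O6 are. Either way C5-C2 rises to a double bond and C3-C5, C2-C8 and C4-O6 drop to single bonds. On every path the reacting atoms form a ring of six atoms at the transition state.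

From the structures alone, what would one expect? The forecaster reasoned that the cyano group on C3 would polarize the diene and leave C8 as the electron-poor end. The forecaster reasoned that the carbonyl would be polarized the opposite way, with oxygen as the electron-rich end. It expected that matching the ends would join O6 to C8 and C4 to C3. The meta pairing should mismatch that polarization and should cost barrier height. Each endo approach was expected to gain from an attraction between the cyano group and the carbonyl. The forecaster judged that endo ortho would come lowest, then exo ortho, then endo meta, with exo meta highest.

Unless something else is named, an energy here is an electronic energy at ωB97M-V/def2-TZVP on geometries from B3LYP-D3(BJ)/def2-SVP in the gas phase, and a barrier is counted from the separated molecules. Now the four barriers. The blind forecast that the barriers would rise in the order the endo ortho path, the exo ortho path, the endo meta path and the exo meta path holds as far as the calculation tells them apart: in rising order of the barrier in electronic energy above the separated molecules at ωB97M-V/def2-TZVP//B3LYP-D3(BJ)/def2-SVP in the gas phase: the endo ortho path, 27.5 kcal/mol, and the exo ortho path, 28.2 kcal/mol, about the same; the endo meta path, 31.1 kcal/mol; the exo meta path, 32.2 kcal/mol.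

Let us look closer at the two ortho paths. The barrier in electronic energy above the separated molecules at ωB97M-V/def2-TZVP//B3LYP-D3(BJ)/def2-SVP in the gas phase of the exo ortho path and that of the endo ortho path lie 0.7 kcal/mol apart, which counts as about the same, and the endo ortho path and the exo ortho path lie too close to name a winner. Across the two pairings, the barrier in electronic energy above the separated molecules at ωB97M-V/def2-TZVP//B3LYP-D3(BJ)/def2-SVP in the gas phase of the endo ortho path lies 3.6 kcal/mol below that of the endo meta path. The whole series spans a range of 4.7 kcal/mol between the lowest and the highest value of the barrier in electronic energy above the separated molecules at ωB97M-V/def2-TZVP//B3LYP-D3(BJ)/def2-SVP in the gas phase in the series.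

What do the saddle points look like? In the calculation we find C3-C4 at 2.15 Å and C8-O6 at 1.87 Å at the transition state of the endo ortho path, beside C3-C4 at 2.25 Å and C8-O6 at 1.84 Å at the transition state of the exo ortho path. On the meta side the new bonds come out as C8-C4 at 1.98 Å and C3-O6 at 2.03 Å at the transition state of the exo meta path, beside C8-C4 at 1.96 Å and C3-O6 at 2.04 Å at the transition state of the endo meta path.

Now we turn from lengths to bond orders. By bond order is meant the Wiberg bond order in the IAO basis, at B3LYP-D3(BJ)/def2-SVP. On average the two forming bonds stand at 44% of their change in bond order at the transition state of the endo ortho path, and on average the two forming bonds stand at 43% of their change in bond order at the transition state of the exo ortho path. On average the two forming bonds stand at 44% of their change in bond order at the transition state of the exo meta path, and on average the two forming bonds stand at 44% of their change in bond order at the transition state of the endo meta path. The transition state is central in all four paths. The balance between the two forming bonds is the next question on our board. In rising order of the synchronicity at the transition state: the endo meta path, 0.81, and the exo meta path, 0.83, and the exo ortho path, 0.85, about the same; the endo ortho path, 0.93.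

That leaves the products at the far side of each path. We close the ring in `N#C[C@@H]1C=CCO[C@@H]1C1CC1`, with a reaction energy on the endo ortho path of -21.5 kcal/mol in electronic energy between the separate, relaxed molecules of the two sides at ωB97M-V/def2-TZVP//B3LYP-D3(BJ)/def2-SVP in the gas phase. Next, `N#C[C@@H]1C=CCO[C@H]1C1CC1` comes with a reaction energy on the exo ortho path of -22.3 kcal/mol in electronic energy between the separate, relaxed molecules of the two sides at ωB97M-V/def2-TZVP//B3LYP-D3(BJ)/def2-SVP in the gas phase. On the meta side, `N#C[C@H]1C=CC[C@H](C2CC2)O1` comes with a reaction energy on the exo meta path of -20.5 kcal/mol in electronic energy between the separate, relaxed molecules of the two sides at ωB97M-V/def2-TZVP//B3LYP-D3(BJ)/def2-SVP in the gas phase. Finally, `N#C[C@@H]1C=CC[C@H](C2CC2)O1` comes with a reaction energy on the endo meta path of -19.6 kcal/mol in electronic energy between the separate, relaxed molecules of the two sides at ωB97M-V/def2-TZVP//B3LYP-D3(BJ)/def2-SVP in the gas phase.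

Does the reaction energy go along with the barrier here?

Among the four paths, in every pair that differs in both, the lower barrier in electronic energy above the separated molecules at ωB97M-V/def2-TZVP//B3LYP-D3(BJ)/def2-SVP in the gas phase goes with the lower reaction energy between the separate, relaxed molecules of the two sides; in two further pairs the barrier differs though the reaction energy does not.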